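Notes to self on this step: `[c:1]1(Oc2cc(C(F)(F)F)cc(c2)C(F)(F)F)ccc([c:10]([cH:3]1)[O:4][C:6](C)([CH:9]=[CH2:5])C)NC(c1c(Cl)cccc1F)=O>>FC(F)(c1cc(cc(O[C:1]2[C@@H:3]([CH2:5][CH:9]=[C:6](C)C)[C:10](C(NC(=O)c3c(cccc3F)Cl)=CC=2)=[O:4])c1)C(F)(F)F)F`.

The forecaster thought the two methyl groups on C6 should weaken the breaking bond C6-O4. What happens here is a Claisen shift of an allyl aryl ether. As drawn, C5-C3 forms and C6-O4 breaks. The six-membered ring of the reactant that carries the amide nitrogen is a benzene ring, and in the product it is a ring ketone with two carbon-carbon double bonds.

The forecaster reasoned that the barrier should carry much of the cost of giving up that benzene ring. It expected the carbonyl group forming at C10 to offset part of that cost. The forecaster argued that the methyl groups should also stabilise the partial positive, allyl-like character developing at C6 as the aryloxy group departs. It expected a more dissociative transition state than for a simple allyl aryl ether, and it expected a lower barrier as well. The forecaster thought the aryloxy group on C1 should donate electron density into C3, and that this should help the C5-C3 bond slightly. It reasoned that the barrier should come from the value for a plain allyl aryl ether, with a deduction for the tertiary ether.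

For the geometry, the forecaster pictured both partial bonds as long at the transition state. The forecaster judged that the tertiary centre should stretch C6-O4 strongly. It reasoned that bond breaking should outrun bond making, so C5-C3 should stay long as well.

Now the calculation. Both energies and geometries stem from OrbMol v2 (a neural network potential). For the energies, gas-phase electronic energy is meant, measured from the reactant-side minimum, unless noted.

On the energy side, the step has a 32.4 kcal/mol barrier, and the blind forecast of 31.0 kcal/mol for the barrier was 1.4 kcal/mol too low. Next comes a reaction energy of 6.3 kcal/mol, from one end of the path to the other. The barrier belongs to a single starting conformer.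

Now the saddle point itself. Wiberg bond orders are those of GFN2-xTB. The calculation gives C5-C3 with a bond order of 0.30 at the transition state and C6-O4 with a bond order of 0.23. In the chain of C5, C9 and C6 stand C5-C9 with a bond order of 1.50 and C9-C6 with a bond order of 1.40. The oxygen side shows O4-C10 with a bond order of 1.45. Inside the ring sit C10-C3 with a bond order of 1.21 and C3-C1 with a bond order of 1.25.

Then the distances. The breaking bond comes in at the reactant side as C6-O4 at 1.47 Å at the reactant end. Next stands C6-O4 at 2.19 Å in the transition structure; the forecast of 2.35 Å for C6-O4 turned out 0.16 Å too long. The forming bond shows C5-C3 measuring 1.57 Å at the path's product end. Set beside it is C5-C3 at 2.22 Å at the saddle, and the guess of 2.45 Å for C5-C3 came out 0.23 Å too long. The potential was built to copy ωB97M-V with def2-TZVPD. A fit to DFT on related steps lowered the energy of the saddle point by three tenths of a kcal/mol.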